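In `C1COC([C@H:4]2[O:6][O:8][O:2][CH2:7]2)O1>>[O:2]=[CH2:7].C1COC(/[CH:4]=[O+:6]\[O-:8])O1` the bonds to track are C4-C7 and O8-O2, the two that break, with C4-O6 and O2-C7 as the two whose order changes. As drawn, from left to right, this step is a cycloreversion of a primary ozonide to a carbonyl oxide and a carbonyl compound.

Reactant first. It is a saturated five-membered ring with three oxygens in a row: start at C4, go through O6, O8 and O2 to C7, and C7 closes back onto C4. Every bond in this ring is drawn single. C7 is a methylene end, with two hydrogens beyond its two ring neighbours. C4 is the substituted carbon: it bears one hydrogen and a dioxolane ring, and it is drawn as a stereocentre. That dioxolane is a second five-membered ring, two oxygens and three carbons, joined to C4 through the carbon between its two oxygens. None of its atoms carries a label, and its bonds are drawn the same on both sides of the arrow. O2, O6 and O8 carry no substituents and, in the reactant, no formal charge.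

Now the changes. C4-C7 is the one carbon-carbon bond of the trioxygen ring, and it breaks. The ring holds two oxygen-oxygen bonds; O8-O2 is the one that breaks, and O6 stays bonded to O8. With those two bonds gone, the ring has come apart into two molecules. O2-C7 rises to a double bond, which gives formaldehyde, `C=O`. C4-O6 rises to a double bond, which gives the carbonyl oxide `[O-:8]/[O+:6]=[CH:4]\C1OCCO1`: a chain of C4, O6 and O8 with a formal plus charge on O6 and a formal minus charge on O8, while C4 keeps its hydrogen and its dioxolane ring.

B3LYP-D3(BJ)/def2-SVP for energies, geometries and harmonic frequencies alike, an ideal gas at 298.15 K and 1 atm; in this class one molecule passes through the saddle point, and barriers count from the reactant at its lowest located minimum. Added here are the changes in zero-point energy and thermal enthalpy and the entropy term, which is minus the temperature times the change in entropy. The barrier goes from 19.7 kcal/mol in electronic energy to 16.7 kcal/mol in free energy: by -3.0 kcal/mol. By itself the entropy term is -0.8 kcal/mol: on one molecule's way to the saddle point, translation and nearly all rotation stay as they were. Four in five of 32 counted reactions of the class show a correction from -2.5 kcal/mol to -1.6 kcal/mol, median -2.1 kcal/mol; here it lies under that range. For a further reaction of the class: its electronic barrier less 2.1 kcal/mol, margin 0.5 kcal/mol: enough in at least four of five counted reactions. Here: 17.6 kcal/mol with the median correction, 16.7 kcal/mol by the calculation: 0.9 kcal/mol apart, outside the margin.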